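Notes to self. In `N#C[C@@H:2]1[C:1](=O)[CH:3]=[C:6]1c1ccccc1>>N#C/[CH:2]=[C:6](/c1ccccc1)[CH:3]=[C:1]=O`, C1-C2 has to break, C1-C3 and C6-C2 have to become double bonds, and C3-C6 has to become a single bond. The step drawn here, read from left to right, is an electrocyclic ring opening of a cyclobutenone to a vinylketene.

Start with the reactant, `N#C[C@@H:2]1[C:1](=O)[CH:3]=[C:6]1c1ccccc1`. Its ring has four carbons, in the order C1, C2, C6, C3. C1 is the carbonyl carbon: it carries a double-bonded oxygen outside the ring and has no hydrogen. C2 is the one saturated ring carbon and the stereocentre of the molecule: it bears one hydrogen and the cyano group, and it joins C1 to C6. C3 bears one hydrogen and sits next to C1. C6 bears the phenyl group and has no hydrogen. The ring double bond is C3-C6. The cyano group and the phenyl group therefore stand on neighbouring ring atoms, C2 and C6, while C1 lies across the ring from C6.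

With the ring open, the product `N#C/[CH:2]=[C:6](\[CH:3]=[C:1]=O)c1ccccc1` is an open chain and the stereocentre at C2 is gone. C1 now bears two double bonds, one to oxygen and one to C3, and this is the ketene end of the chain. C3 still bears its hydrogen and links that end to C6. The new double bond between C6 and C2 carries the phenyl group on C6, and the cyano group and a hydrogen on C2. The cyano group and the phenyl group are drawn trans across it.

On geometries from B3LYP-D3(BJ)/def2-SVP throughout: electronic energies in the gas phase, with barriers from the minimum at the reactant end of the path. From B3LYP/def2-SVP to B3LYP-D3(BJ)/def2-SVP this step's barrier goes from 21.7 kcal/mol to 21.1 kcal/mol: by -0.6 kcal/mol. In its class, 95 steps computed alike, the same change comes to -0.6 kcal/mol in the median and to between -1.0 kcal/mol and -0.3 kcal/mol in eight of ten: this step lies inside that span. For a next step of this class computed alike: add the class's median to the barrier at B3LYP/def2-SVP and allow for 0.4 kcal/mol: in eight of ten or more of these steps the sum lay that near the barrier at B3LYP-D3(BJ)/def2-SVP. On this step itself 21.7 kcal/mol with the median added gives 21.1 kcal/mol, 0.0 kcal/mol from the 21.1 kcal/mol at B3LYP-D3(BJ)/def2-SVP: within that allowance; with nothing added the two barriers lie 0.6 kcal/mol apart; this step is itself among the 95 steps counted.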